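`CC(=O)OC[C:9]1=[C:8](C(F)(F)F)[C@H:3]2CC[C@@H:5]1[C:1]2=[O:7]>>CC(=O)OC[C:9]1=[CH:5]CC[CH:3]=[C:8]1C(F)(F)F.[C-:1]#[O+:7]`

`CCOC(=O)[C:9]1=[C:8](C(F)(F)F)[C@H:3]2CC[C@@H:5]1[C:1]2=[O:7]>>CCOC(=O)[C:9]1=[CH:5]CC[CH:3]=[C:8]1C(F)(F)F.[C-:1]#[O+:7]`

The two reactions shown share their class: either one, taken from left to right as drawn, is a cheletropic loss of carbon monoxide from a cyclic ketone to a diene.

One group separates the two reactions: the acetoxymethyl member carries an acetoxymethyl group on C9, and the ethoxycarbonyl member carries an ethoxycarbonyl group there. On the left-hand side of each stands a bridged bicyclic ketone. Its carbonyl carbon C1, double-bonded to O7, links the ring carbons C3 and C5; C8 and C9 are joined by a double bond, and C8 bears a trifluoromethyl group. On the right-hand side of each stand a six-membered ring with two carbon-carbon double bonds and, apart from it, carbon monoxide.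

The changes are the same in both members. C3-C1 and C5-C1 break, and the right-hand side has neither of them. C3-C8 rises to a double bond, and C9-C5 rises to a double bond, while C8-C9 drops to a single bond. C1-O7, drawn double on the left, is drawn triple on the right.

On both sides of each reaction, the changed group stands directly on C9, an atom at one end of both C8-C9 and C9-C5. In the acetoxymethyl member, the atom bonded to C9 is a methylene carbon, which bears the acetoxy oxygen; in the ethoxycarbonyl member, it is the ester carbonyl carbon. C9 is next to C5, an end of the broken C5-C1, and lies two bonds from C3, through C8.

Only the kind of energy changes; level and medium stay B3LYP-D3(BJ)/def2-SVP and the gas phase; reactants and products keep the structures optimised at B3LYP-D3(BJ)/def2-SVP, where their harmonic frequencies are computed as well; either member's reaction energy is a difference between the separate, relaxed molecules of the two sides: right-hand side less left-hand side; lower means more negative or less positive, and a lower member is named only where the two differ by more than 1.0 kcal/mol; each free energy is that of ideal gases at 1 atm and 298.15 K; both reactions split one molecule into two; the entropy gained with the new free motion enters only the free energy, with a minus sign.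

In electronic energy, 12.3 kcal/mol is computed as the reaction energy of the acetoxymethyl member, 9.5 kcal/mol as that of the ethoxycarbonyl member: the ethoxycarbonyl member is lower in reaction energy by 2.8 kcal/mol.

For the reaction energy in free energy the calculation returns -3.0 kcal/mol for the acetoxymethyl member and -4.8 kcal/mol for the ethoxycarbonyl member; the ethoxycarbonyl member's reaction energy is the lower of the two, by 1.8 kcal/mol.

Subtracting the acetoxymethyl member's reaction energy from the ethoxycarbonyl member's gives the energy of a formal exchange: the ethoxycarbonyl member's reaction forwards, the acetoxymethyl member's backwards.

From electronic energy to free energy, -15.3 kcal/mol is the shift of the acetoxymethyl member's reaction energy and -14.3 kcal/mol that of the ethoxycarbonyl member's: the difference goes from -2.8 kcal/mol to -1.8 kcal/mol, a change of 1.0 kcal/mol.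

The count for this class covers 320 pairs built from 264 reactions: the median sizes are 14.8 kcal/mol for the shift of a reaction energy and 0.3 kcal/mol for the change of a difference; in eight pairs out of ten the change stays at 0.7 kcal/mol or less; for the 192 pairs that can be ranked in electronic energy, the ranking in free energy is the same in 163, reversed in none and too close to call in 29; this pair is one of the pairs counted for the class.

Looking ahead to the next pair of this class, the difference in electronic energy is kept as the estimate in free energy, with 0.7 kcal/mol either way covering eight cases out of ten; of the 192 ranked pairs the ranking survives in 163; for a single reaction energy the median shift is 14.8 kcal/mol: at least twice a difference's 0.3 kcal/mol; what is measured is the change of the kind of energy, not the error of the harmonic treatment.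

For this pair the rule is off by 1.0 kcal/mol, a miss outside the 0.7 kcal/mol that covers eight pairs in ten; the ethoxycarbonyl member stays the lower member, in electronic energy and in free energy.

How often such an estimate holds was counted on some computed cases of the class; for further cases it may hold less often.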